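The forecaster's first thought on seeing the structures would go to the five-membered ring and its two neighbouring carbonyl groups. The step as drawn is `COC(OC)[C:5]1=[CH:3][C:6](=[O:9])[C:7](=[O:2])[O:1]1>>COC(OC)[C:5]([CH:3]=[C:6]=[O:9])=[O:1].[C-:7]#[O+:2]`. As drawn, from left to right, this step is a loss of carbon monoxide from a furan-2,3-dione to an alpha-oxoketene.

What can be read off the drawing? The ring runs from O1 through C5, C3, C6 and C7 back to O1. C5 bears the dimethoxymethyl group, C6 bears O9 and C7 bears O2. Two bonds break, O1-C7 and C7-C6, so C7 leaves the ring with O2 as carbon monoxide. O1 stays bonded to C5, and O9 stays bonded to C6. In the drawing O1-C5 rises to a double bond, C6-C3 rises to a double bond, C7-O2 rises to a triple bond and C3-C5 drops to a single bond.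

How high should the barrier be? The forecaster reasoned that both breaking bonds should be weak. A bond between two carbonyl carbons should be long and easily cleaved, and the carbon-oxygen bond should be polarized and ready to give up its electrons to the oxygen. The forecaster assumed that the dimethoxymethyl group would neither help nor hinder the opening much. The conjugated fragment left behind should spread electrons as the ring opens, and that should keep the barrier from being high. The forecaster guessed a figure for the barrier on this reasoning.

How should the two bonds share the stretching, and where on the path should the transition state lie? The forecaster reasoned that cleaving O1-C7 would let O1 take up electron density flowing into the forming ketone, and that the carbon-carbon bond should stretch less. The forecaster guessed a separate length for each bond on this reasoning. The forecaster pictured a central transition state, with the two bonds partly stretched.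

What does the climb come to? Here barriers are counted from the reactant at its lowest located minimum; unless something else is named they are given in free energy (harmonic, 1 atm), in the gas phase, at PBE0-D3(BJ)/def2-TZVP//B3LYP-D3(BJ)/def2-SVP. For the whole step the calculation gives a reaction energy in free energy (harmonic, 1 atm) between the separate, relaxed molecules of the two sides at PBE0-D3(BJ)/def2-TZVP//B3LYP-D3(BJ)/def2-SVP in the gas phase that comes to 4.9 kcal/mol. For the crossing itself it yields a barrier of 26.0 kcal/mol in free energy (harmonic, 1 atm) above the reactant at its lowest located minimum at PBE0-D3(BJ)/def2-TZVP//B3LYP-D3(BJ)/def2-SVP in the gas phase. The blind forecast of 30.0 kcal/mol for the barrier in free energy (harmonic, 1 atm) above the reactant at its lowest located minimum at PBE0-D3(BJ)/def2-TZVP//B3LYP-D3(BJ)/def2-SVP in the gas phase lies 4.0 kcal/mol over the calculated value.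

What do the two ring bonds look like at the top of that climb? The carbon-oxygen bond shows an O1-C7 distance of 1.39 Å at the reactant end of the path and then an O1-C7 distance of 2.05 Å at the transition state. The forecast of 2.00 Å for O1-C7 is 0.05 Å shorter than the calculated value and counts as a hit.

The carbon-carbon bond is the next question. The optimised structures have a C7-C6 distance of 1.56 Å at the reactant end of the path and then a C7-C6 distance of 2.04 Å at the transition state. The forecast of 1.80 Å for C7-C6 is 0.24 Å shorter than the calculated value.

Next comes the look of the transition state, for which charges are IAO charges and bond orders are Wiberg bond orders in the IAO basis, at B3LYP-D3(BJ)/def2-SVP. What is left of the two ring bonds there? The computed structure has a bond order of 0.26 for O1-C7 at the transition state and a bond order of 0.39 for C7-C6. The departing unit shows a bond order of 2.38 for C7-O2. Among the atoms that stay together, the calculation has a bond order of 1.57 for O1-C5 and a bond order of 1.94 for C6-O9. Along the chain through C3 stand a bond order of 1.42 for C6-C3 and a bond order of 1.25 for C3-C5.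

How far has the breaking come? O1-C7 stands at 74% of its change in bond order, and C7-C6 stands at 55% of its change in bond order. The pair comes with a synchronicity of 0.86 at the transition state. The path has a single stage. On average the two breaking bonds stand at 65% of their change in bond order at the transition state. The blind forecast that the transition state would be central does not hold: this is a late transition state. For steps of this kind the more reliable ωB97M-V/def2-TZVP puts the reaction energy about 11 kcal/mol lower than PBE0-D3(BJ)/def2-TZVP does, which would make it about -6 kcal/mol in free energy for this step. In free energy the step is therefore downhill, not uphill.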